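The forecaster saw the structures and the bonds that change, and it saw no computed number. The step as drawn is `COC(OC)[n:5]1[n:3][c:1](-c2ccccc2)[o:8][c:4]1=O>>COC(OC)[N-:5][N+:3]#[C:1]c1ccccc1.O=[C:4]=[O:8]`. As drawn, from left to right, this step is a loss of carbon dioxide from a 1,3,4-oxadiazol-2(3H)-one to a nitrile imine.

The reactant has a five-membered ring. C1 carries the phenyl group, C4 the carbonyl oxygen and N5 the dimethoxymethyl group. The ring bonds C1-O8 and N5-C4 break. C4 leaves with O8 as carbon dioxide, and C1, N3 and N5 remain in the nitrile imine.

What would the step cost? The forecaster reasoned that two sigma bonds would be given up and that a reactive, high-energy dipole would remain. From these costs the forecaster inferred a value for the barrier.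

Would the two bonds go in step? The forecaster reasoned that stretching C1-O8 would leave a cation at C1 stabilised by the phenyl group and the lone pair on N3. It expected the negative charge of the other fragment to sit on oxygen and spread over the carbonyl. C1-O8 should therefore be the more advanced bond at the transition state. The forecaster thought of N5-C4 as an amide-type bond with lone-pair donation from N5 into the carbonyl. The acetal group on N5 was thought to give the developing negative charge no strong help. N5-C4 should therefore lag and stretch to a lesser degree.

And the look of the transition state? With one bond advanced and the other lagging, the forecaster judged it to be central.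

Start with the geometry of C1-O8. The optimised structures have a C1-O8 distance of 1.37 Å at the reactant end of the path and a C1-O8 distance of 2.42 Å at the transition state. The forecast of 2.05 Å for C1-O8 was 0.37 Å too short.

The second ring bond is N5-C4, with an N5-C4 distance of 1.38 Å at the reactant end of the path and an N5-C4 distance of 1.68 Å at the transition state. The forecast of 1.72 Å for N5-C4 was 0.04 Å too long, which counts as a hit.

Now the bond orders. By bond order is meant the Wiberg bond order in the IAO basis, by charge the IAO charge, at B3LYP-D3(BJ)/def2-SVP. The saddle point carries a bond order of 0.13 for C1-O8 at the transition state and a bond order of 0.60 for N5-C4. Among the other bonds of the path, it has a bond order of 2.24 for C1-N3, a bond order of 1.58 for C4-O8 and a bond order of 1.22 for N3-N5.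

Where on the path does this structure stand? The path runs in one stage. C1-O8 has made 88% of its change in bond order at the transition state, and N5-C4 has made 47% of its change in bond order. The two breaking bonds have made 68% of their change in bond order on average, with a synchronicity of 0.70 at the transition state. The blind forecast that the transition state would be central does not hold: the saddle point is late.

That leaves the energy. The level is M06-2X/def2-TZVP//B3LYP-D3(BJ)/def2-SVP in the gas phase and the energies are given in electronic energy, unless something else is named; a barrier is counted from the reactant at its lowest located minimum. For the whole step, the calculation has a reaction energy of 46.5 kcal/mol in electronic energy between the separate, relaxed molecules of the two sides at M06-2X/def2-TZVP//B3LYP-D3(BJ)/def2-SVP in the gas phase. For the saddle point itself, with the saddle point and the minima on both sides kept as optimised at B3LYP-D3(BJ)/def2-SVP, the barrier in electronic energy above the reactant at its lowest located minimum in the gas phase comes to 52.1 kcal/mol at B3LYP-D3(BJ)/def2-SVP, 52.3 kcal/mol at B3LYP/6-31G(d), 55.0 kcal/mol at M06-2X/6-311+G(d,p), 56.6 kcal/mol at ωB97X-D/def2-TZVP and 56.1 kcal/mol at M06-2X/def2-TZVP. The blind forecast of 40.0 kcal/mol for the barrier in electronic energy above the reactant at its lowest located minimum at M06-2X/def2-TZVP//B3LYP-D3(BJ)/def2-SVP in the gas phase was 16.1 kcal/mol too low.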